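The ring of atoms in which the bonds change can be read off the reaction as drawn: `Cl[C:4]#[N+:7][N-:3]c1ccccc1.C[C:2]#[C:6]C(F)(F)F>>C[c:2]1[c:4](Cl)[n:7][n:3](-c2ccccc2)[c:6]1C(F)(F)F`.

The step drawn here, read from left to right, is a 1,3-dipolar cycloaddition of a nitrile imine to an alkyne.

Which molecule brings which atoms? The nitrile imine `Cl[C:4]#[N+:7][N-:3]c1ccccc1` brings a chain of three: C4, N7 and N3. C4 is joined to N7 by a triple bond, N7 carries a formal positive charge, and N3 carries a formal negative charge. The alkyne `C[C:2]#[C:6]C(F)(F)F` brings two atoms, C2 and C6, joined by a triple bond.

What sits on these atoms? In the nitrile imine, C4 bears a chlorine atom and N3 bears a phenyl group, while N7, in the middle of the chain, bears nothing beyond its two neighbours. In the alkyne, C2 bears a methyl group and C6 bears a trifluoromethyl group. The four reacting end atoms thus carry four different substituents.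

Which end meets which? The labels in the product `C[c:2]1[c:4](Cl)[n:7][n:3](-c2ccccc2)[c:6]1C(F)(F)F` settle this: C4 joins C2, and N3 joins C6. The carbon with the chlorine atom meets the carbon with the methyl group, and the nitrogen with the phenyl group meets the carbon with the trifluoromethyl group.

What happens to the bonds? Two bonds form in the same step, C4-C2 and N3-C6, and no bond breaks. C4-N7 and C2-C6 are triple bonds on the left; neither is triple in the product, where both are bonds of the ring. N7-N3 links the two nitrogens on both sides of the arrow. The product carries no formal charge on N7 or N3.

What shape do the reacting atoms take? At the saddle point they form a ring of five atoms. Going round it, C4 is joined to N7, N7 to N3, N3 through a forming bond to C6, C6 to C2, and C2 through a forming bond back to C4. The chlorine atom, the phenyl group, the methyl group and the trifluoromethyl group stand outside that ring, and each stays on the atom that bore it on the left.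

How far along its path does the saddle point of this step lie, and where does that place it among the steps of its class?

At B3LYP-D3(BJ)/def2-SVP in the gas phase: electronic energies, counted from the complex of the two partners; a bond's progress is the share made of its change in Wiberg bond order between the path's two ends. The barrier comes to 6.3 kcal/mol, the reaction energy to -104.9 kcal/mol. At the saddle point C4-C2 measures 2.35 Å (bond order 0.20) and N3-C6 measures 2.51 Å (bond order 0.14).

There the two forming bonds have come 13% of their way on the mean; in its class, 149 steps computed alike, the median is 15% and eight of ten lie between 13% and 17%: this step lies at the lower edge of that span. Up to a reaction energy of -107.9 kcal/mol, their median, these steps make up the more downhill half, with saddle points at a median of 14%; the other half at 16%: in this class the two halves do not part clearly; this step is of the less downhill half. Taken class by class, 87 classes computed alike: the classes' saddle points lie at a median of 27% in the third with the most downhill median reaction energies (-107.9 kcal/mol to -31.5 kcal/mol), 39% in the middle third, 51% in the third at the uphill end (-9.5 kcal/mol to +39.7 kcal/mol); this step's class, at -107.9 kcal/mol, belongs to the first third; for related steps textbooks know this direction, the more downhill the earlier the saddle point, as the Hammond postulate.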